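In `C1C[N+:2]([O-:6])=[CH:9]C1.CCS(=O)(=O)[C:4]#[N:3]>>CCS(=O)(=O)[C:4]1=[N:3][C@@H:9]2CCC[N:2]2[O:6]1`, a negatively charged oxygen, O6, sits on the positively charged nitrogen N2, and N2 is doubly bonded to C9, which carries one hydrogen and a methylene group; on the other molecule, an ethylsulfonyl group sits on C4, the carbon of the C4-N3 triple bond. As drawn, from left to right, this step is a 1,3-dipolar cycloaddition of a nitrone to a nitrile. The nitrone `[O-:6][N+:2]1=[CH:9]CCC1` is a ring of five atoms: N2, C9 and three methylene carbons. The nitrile `CCS(=O)(=O)[C:4]#[N:3]` is an open chain in which the sulfur bears two oxygens, an ethyl group and C4. The product `CCS(=O)(=O)[C:4]1=[N:3][C@@H:9]2CCC[N:2]2[O:6]1` contains two rings of five atoms that share the C9-N2 bond: the ring of the nitrone and a new ring running through C4, N3, C9, N2 and O6. New on the product side are the bonds C9-N3 and O6-C4. C9-N2 drops to a single bond, and N3-C4 is drawn as a double bond. The formal charges on N2 and O6 are gone. C9 now bears hydrogen, N2, N3 and a ring methylene carbon, and it is drawn as a stereocentre with one defined configuration. C4 bears the sulfur, O6 and N3.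

A reaction energy is the difference between the separate, relaxed molecules of the two sides; electronic energies in the gas phase are used throughout; only the level of the energy changes: the geometries are those of B3LYP-D3(BJ)/def2-SVP. The reaction energy of this step is -34.5 kcal/mol at B3LYP-D3(BJ)/def2-SVP, -26.6 kcal/mol at B3LYP-D3(BJ)/def2-TZVP; the shift is +7.9 kcal/mol. For this class (67 counted steps), the shift has its median at +7.3 kcal/mol; +6.0 kcal/mol to +8.2 kcal/mol holds eight of ten; among those counted, this step lies inside that span. For a further step in this class, the class's rule gives its reaction energy at B3LYP-D3(BJ)/def2-TZVP as the one at B3LYP-D3(BJ)/def2-SVP plus 7.3 kcal/mol, with a margin of 1.3 kcal/mol, as far as that span reaches from the median; what the margin covers is the shift's spread among the counted steps, not the error of either level. Worked on this step, -34.5 kcal/mol plus 7.3 kcal/mol makes -27.2 kcal/mol, where B3LYP-D3(BJ)/def2-TZVP gives -26.6 kcal/mol, a gap of 0.6 kcal/mol, inside the margin.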